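Notes to self on this step, as drawn: `[F:7][C:5][F:1].CC(C)(c1ccc([N+](=O)[O-])cc1)[C:9]#[CH:4]>>CC(C)(c1ccc([N+](=O)[O-])cc1)[C:9]1=[CH:4][C@@:5]1([F:7])[F:1]`.

The forecaster thought the carbene would be electrophilic but sluggish, because the two fluorine atoms would donate lone-pair density into the empty orbital at C5. As drawn, from left to right, this step is an addition of a singlet carbene to an alkyne (a cyclopropene forms). Partner A is `[F:7][C:5][F:1]`, which bears F1, C5 and F7, and partner B is `[CH:4]#[C:9]C(C)(C)c1ccc([N+](=O)[O-])cc1`, which bears C4 and C9. Reading the drawing: C4 is the terminal alkyne carbon with its hydrogen, and C9 is joined to a quaternary carbon that bears two methyl groups and a para-nitrophenyl ring. Two bonds form, C5-C4 and C5-C9. The ring in the product has three atoms.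

The forecaster pictured the empty p orbital of C5 taking electrons from the pi system. The forecaster pictured the filled lone pair of C5 donating back into the pi-star orbital of the alkyne. It reasoned that a carbene stabilized in this way should still face a barrier toward the alkyne. The forecaster judged alkynes to be poorer partners than alkenes for this kind of addition. It reasoned that the saturated carbon should insulate the nitro group from the triple bond. The forecaster expected that group to make the alkyne slightly less nucleophilic and to nudge the barrier up a little. The forecaster assumed that the group on C9 would steer the carbene toward the terminal carbon C4. It expected C5-C4 to be the shorter of the two at the transition state and C5-C9 the longer. The forecaster reasoned that a strongly exothermic reaction would push the transition state toward the reactant side. The forecaster argued that the stabilized carbene would keep a barrier in place against that push. It concluded that the transition state would be early.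

Over to the calculation. As for the shape of the route, the path runs in one stage. Take the bond to the terminal carbon: the optimised structure has a C5-C4 distance of 2.53 Å at the transition state. The forecast of 2.20 Å for C5-C4 is 0.33 Å shorter than the calculated value. Then comes the bond to the carbon that carries the quaternary centre, and the same structure has a C5-C9 distance of 1.95 Å. The forecast of 2.50 Å for C5-C9 is 0.55 Å longer than the calculated value. Put side by side, C5-C4 at the transition state, 2.53 Å, is longer than C5-C9, 1.95 Å. For reference against the ring, the path ends with a C5-C4 distance of 1.45 Å at the product end of the path and a C5-C9 distance of 1.45 Å.

The saddle point itself has a single imaginary frequency of 384i cm-1. What moves in that mode? Of the stretching of the two forming bonds in the imaginary mode, C5-C9 makes up 77%.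

Bond orders come next, and here charges are IAO charges and bond orders are Wiberg bond orders in the IAO basis, at B3LYP-D3(BJ)/def2-SVP. The two new links have C5-C4 with a bond order of 0.35 at the transition state and C5-C9 with a bond order of 0.41. Between the alkyne carbons the structure has C4-C9 with a bond order of 2.47. On the fluorine side there are F7-C5 with a bond order of 1.06 and C5-F1 with a bond order of 1.06. How far have the two new links come? C5-C4 has covered 33% of the way to its product bond order, and C5-C9 has covered 40% of the way to its product bond order. On average the two forming bonds stand at 37% of their change in bond order, with a synchronicity of 0.90 at the transition state. As for the look of the transition state, the blind forecast that the transition state would be early holds: this is an early transition state.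

Now the orbitals of the two partners. Partner A has the HOMO of partner A at -8.2 eV at B3LYP-D3(BJ)/def2-SVP and the LUMO of partner A at -2.4 eV at B3LYP-D3(BJ)/def2-SVP. Partner B has the HOMO of partner B at -7.5 eV at B3LYP-D3(BJ)/def2-SVP and the LUMO of partner B at -2.5 eV at B3LYP-D3(BJ)/def2-SVP. Across the pair, the gap from the HOMO of partner A to the LUMO of partner B at B3LYP-D3(BJ)/def2-SVP, 5.8 eV, is larger than the gap from the HOMO of partner B to the LUMO of partner A at B3LYP-D3(BJ)/def2-SVP, 5.1 eV. For charge at the saddle point, partner A has taken up 0.09 e of charge at the transition state, and partner B has given up 0.09 e of charge at the transition state.

That leaves the energies, and the convention for them: energies are given in electronic energy with zero-point energy at ωB97M-V/def2-TZVP//B3LYP-D3(BJ)/def2-SVP in the gas phase, unless something else is named, and a barrier is counted from the separated molecules. The step as a whole comes with a -46.6 kcal/mol reaction energy in electronic energy with zero-point energy between the separate, relaxed molecules of the two sides at ωB97M-V/def2-TZVP//B3LYP-D3(BJ)/def2-SVP in the gas phase. The climb to the saddle point comes out as a barrier of 12.1 kcal/mol in electronic energy with zero-point energy above the separated molecules at ωB97M-V/def2-TZVP//B3LYP-D3(BJ)/def2-SVP in the gas phase. The blind forecast of 12.0 kcal/mol for the barrier in electronic energy with zero-point energy above the separated molecules at ωB97M-V/def2-TZVP//B3LYP-D3(BJ)/def2-SVP in the gas phase lies 0.1 kcal/mol under the calculated value and counts as a hit.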